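In the reaction `CS(=O)(=O)[N:3]=[N+:8]=[N-:1].C1C[CH:7]=[CH:5]O1>>CS(=O)(=O)[N:3]1[N:8]=[N:1][C@H:5]2OCC[C@@H:7]12`, N3 of the azide carries a methylsulfonyl group, N8 stands in the middle of the three-nitrogen chain, and N1 is the open end of that chain. The other molecule is a five-membered ring with one oxygen atom: C5 carries the ring oxygen, C7 carries a ring methylene group, and a double bond joins these two carbons. N3-C7 forms and N1-C5 forms, so a new five-membered ring closes through N3, N8, N1, C5 and C7, fused to the oxygen ring. In the drawn product, N3-N8 drops to a single bond and C7-C5 drops to a single bond. At the transition state the reacting atoms form a ring of five atoms.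

The step drawn here, read from left to right, is a 1,3-dipolar cycloaddition of an azide to an alkene.

How high is the saddle point on the way to this product? What value does that height take when the same geometries are evaluated at other levels? And what happens to it in a continuum solvent?

The setting, unless another is named: electronic energy, ωB97M-V/def2-TZVP//B3LYP-D3(BJ)/def2-SVP, the gas phase, with a barrier measured from the separated molecules. The calculation finds a barrier that comes to 19.0 kcal/mol in electronic energy above the separated molecules at ωB97M-V/def2-TZVP//B3LYP-D3(BJ)/def2-SVP in the gas phase.

The geometries can now stay fixed while the energy method changes. On the geometries optimised at B3LYP-D3(BJ)/def2-SVP, the saddle point's and those of the minima on both sides, the barrier in electronic energy above the separated molecules in the gas phase comes to 10.2 kcal/mol at B3LYP-D3(BJ)/def2-SVP, 15.4 kcal/mol at M06-2X/6-31G(d), 11.0 kcal/mol at PBE0-D3(BJ)/def2-SVP, 21.2 kcal/mol at ωB97X-D/def2-TZVP and 19.0 kcal/mol at ωB97M-V/def2-TZVP.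

Each of three levels can also be held directly against the one that produced the geometries. Set against B3LYP-D3(BJ)/def2-SVP, M06-2X/6-31G(d)//B3LYP-D3(BJ)/def2-SVP raises the barrier, counted from the separated molecules, by 5.2 kcal/mol; both barriers are in electronic energy in the gas phase. Next, set against B3LYP-D3(BJ)/def2-SVP, PBE0-D3(BJ)/def2-SVP//B3LYP-D3(BJ)/def2-SVP moves the barrier, counted from the separated molecules, by 0.8 kcal/mol: the two values count as about the same; both barriers are in electronic energy in the gas phase. The third comparison is this: set against B3LYP-D3(BJ)/def2-SVP, ωB97X-D/def2-TZVP//B3LYP-D3(BJ)/def2-SVP raises the barrier, counted from the separated molecules, by 11.0 kcal/mol; both barriers are in electronic energy in the gas phase.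

Four further comparisons remain. Of these, going from the gas phase to a conductor-like polarizable continuum model of acetonitrile at B3LYP-D3(BJ)/def2-SVP, in electronic energy, raises the barrier, counted from the separated molecules, by 1.5 kcal/mol. With a second model of that solvent, going from the gas phase to the SMD (solvation model based on density) continuum model of acetonitrile at B3LYP-D3(BJ)/def2-SVP, in electronic energy, moves the barrier, counted from the separated molecules, by 0.0 kcal/mol: the two values count as about the same. For another solvent, going from the gas phase to a conductor-like polarizable continuum model of toluene at B3LYP-D3(BJ)/def2-SVP, in electronic energy, moves the barrier, counted from the separated molecules, by 0.8 kcal/mol: the two values count as about the same. With its second model, going from the gas phase to the SMD (solvation model based on density) continuum model of toluene at B3LYP-D3(BJ)/def2-SVP, in electronic energy, moves the barrier, counted from the separated molecules, by 0.2 kcal/mol: the two values count as about the same.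

Where does the step lead? The step has a -22.8 kcal/mol reaction energy in electronic energy between the minima at the two ends of the path at B3LYP-D3(BJ)/def2-SVP in the gas phase. The step shows a -27.5 kcal/mol reaction energy in electronic energy between the minima at the two ends of the path at ωB97M-V/def2-TZVP//B3LYP-D3(BJ)/def2-SVP in the gas phase.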